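`O=[c:5]1[o:8][n:2][c:7](-[c:1]2ccc(C(F)F)cc2)[o:3]1>>O=[C:5]=[O:8].FC(F)c1cc[c:1]([N:2]=[C:7]=[O:3])cc1`

`O=[c:5]1[o:8][n:2][c:7](-[c:1]2ccc(C3CC3)cc2)[o:3]1>>O=[C:5]=[O:8].c1c[c:1]([N:2]=[C:7]=[O:3])ccc1C1CC1`

As drawn, from left to right, either reaction is a loss of carbon dioxide from a dioxazolone to an isocyanate (the Lossen type).

The difluoromethyl member and the cyclopropyl member differ in one group, the substituent on the benzene ring. In the difluoromethyl member, that group is a carbon bearing two fluorines and one hydrogen; in the cyclopropyl member, it is a three-membered carbon ring attached through one of its carbons. Each reactant holds a five-membered ring of C5, O8, N2, C7 and O3, in that order, closed by the C5-O3 bond. C5 carries an unlabelled carbonyl oxygen outside the ring, and C7 carries the benzene ring through C1. In both reactions, one bond forms and three break: C1-N2 forms, while C1-C7, N2-O8 and C5-O3 break. C7-O3 rises to a double bond, and O8-C5 rises to a double bond as well. The changed group stands on the ring carbon opposite C1, with two ring carbons between it and C1 on either side, so it is neither on a reacting atom nor next to one. C5, O8 and the carbonyl oxygen leave as carbon dioxide, the product common to both members. The other product of each member is an isocyanate, in which C1 bears N2, N2 is bonded to C7, and C7 is bonded to O3. The changed group keeps its place opposite C1.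

For either member a barrier is the height above the reactant at its lowest located minimum; every barrier below is an electronic energy at B3LYP-D3(BJ)/def2-SVP; the geometries come from the gas phase for both media; two barriers that lie 1.0 kcal/mol or less apart count as too close to call. The difluoromethyl member's barrier stands at 42.4 kcal/mol and the cyclopropyl member's at 41.9 kcal/mol in the gas phase: 0.5 kcal/mol apart, and so too close to call. In a conductor-like polarizable continuum model of acetonitrile, the difluoromethyl member has a barrier of 42.1 kcal/mol and the cyclopropyl member one of 40.4 kcal/mol, a gap of 1.7 kcal/mol with the cyclopropyl member as the lower. The difluoromethyl member's barrier moves by -0.3 kcal/mol from the gas phase to the conductor-like model of acetonitrile, the cyclopropyl member's by -1.5 kcal/mol; taken as the cyclopropyl member's barrier less the difluoromethyl member's, the gap is -0.5 kcal/mol in the gas phase and -1.7 kcal/mol in the conductor-like model of acetonitrile, a move of 1.2 kcal/mol. Among 269 counted pairs that 190 reactions of the class form, 0.7 kcal/mol is the median size of a barrier's move and 0.4 kcal/mol that of a gap's; eight of ten gaps move by 0.9 kcal/mol or less; among the 63 pairs with a called gap in the gas phase the order is the same in the conductor-like model of acetonitrile for 51, the other way round for none and too close to call for 12; this pair is among those counted. As for a further pair of this class, what the gap is in the gas phase serves as the estimate in the conductor-like model of acetonitrile, and eight of ten stay within 0.9 kcal/mol of that; a barrier by itself moves by 0.7 kcal/mol in the median, more than a gap (0.4 kcal/mol) but less than twice as far; these numbers leave aside how near the continuum model comes to the truth. Here the gap moves by 1.2 kcal/mol, which is beyond the allowance of 0.9 kcal/mol; too close to call in the gas phase, the pair's order is called in the conductor-like model of acetonitrile: the cyclopropyl member has the lower barrier.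

How often such an estimate holds was counted on some computed cases of the class; for further cases it may hold less often.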